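Start with the drawing and read off what sits around the two reacting carbons: `c1ccc(O[C@H]2C[C@@H:7]3[N:5]=[N:2][C@H:8]2[CH:1]=[N:4]3)cc1>>c1ccc(O[C@H]2C[CH:7]=[N:4][CH:1]=[CH:8]2)cc1.[N:2]#[N:5]`. C8 carries N2, is joined to C1, the carbon of the imine, and has as its other ring neighbour the carbon that bears the phenoxy group. C7 carries N5, is joined to the imine nitrogen N4, and has a methylene group beside it. N2 and N5 are doubly bonded to each other and span the ring between C8 and C7. What has to go? C8-N2 breaks and N5-C7 breaks, and the two nitrogens leave as dinitrogen. In the six-membered ring that stays, C7-N4 rises to a double bond, C8-C1 rises to a double bond and N4-C1 drops to a single bond.

As drawn, from left to right, this step is a retro-Diels-Alder loss of dinitrogen from the bridged adduct of an azine and an alkene or allene.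

Now, what would you forecast from that drawing alone? The forecaster reasoned that the departure of a very stable diatomic would make the step strongly downhill. The transition state should then be early, with both carbon-nitrogen bonds only partly stretched. The forecaster assumed that the two fissions would be coupled through the ring, with one transition state and no intermediate. The forecaster expected C8-N2 to lengthen ahead of N5-C7. A developing centre at C8 should spread into the imine, and the phenoxy oxygen should loosen C8-N2 further. The forecaster judged that a centre at C7 would find weaker help beside N4. A figure for the barrier was guessed from the gain of a triple bond and of conjugation.

Now walk the path from the reactant end. Energies are given in electronic energy at B3LYP-D3(BJ)/def2-SVP in the gas phase and a barrier is counted from the minimum at the reactant end of the path, unless something else is named, and charges are IAO charges and bond orders are Wiberg bond orders in the IAO basis. Where does the transition state lie? The transition state comes at 27% of the stretch of the path in which the bonds change. Look at C8-N2 and N5-C7 there: 27% of the way along the stretch of the path in which the bonds change, the electronic energy at B3LYP-D3(BJ)/def2-SVP in the gas phase lies 7.7 kcal/mol above the minimum at the reactant end of the path; C8-N2 measures 1.85 Å (bond order 0.56), N5-C7 measures 1.80 Å (0.58).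

How high is the climb? The calculation has a barrier that comes to 11.1 kcal/mol in electronic energy above the minimum at the reactant end of the path at ωB97M-V/def2-TZVP//B3LYP-D3(BJ)/def2-SVP in the gas phase. Beside it stands a barrier that comes to 7.7 kcal/mol in electronic energy above the minimum at the reactant end of the path at B3LYP-D3(BJ)/def2-SVP in the gas phase. The blind forecast of 27.0 kcal/mol for the barrier in electronic energy above the minimum at the reactant end of the path at B3LYP-D3(BJ)/def2-SVP in the gas phase lies 19.3 kcal/mol over the calculated value.

Do the two carbon-nitrogen bonds go one after the other? The blind forecast that C8-N2 would change before N5-C7 along the path does not hold: along the path C8-N2 and N5-C7 change together. In the calculation, C8-N2 is half changed at 33% of the stretch of the path in which the bonds change, and N5-C7 is half changed at 35% of that stretch. The blind forecast that the transition state would be early holds: early or late is judged here by the bond orders: on average the two breaking bonds have come 39% of their way at the transition state (early under 40%, late over 60%), which makes it early; the place on the way, in per cent of the stretch, is a second measure. As for the profile, the blind forecast that the path would run in one stage holds: the path has a single stage.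

Look once more at C8 and N2, and at C7 and N5: 98% of the way along the stretch of the path in which the bonds change, the electronic energy at B3LYP-D3(BJ)/def2-SVP in the gas phase lies 20.9 kcal/mol below the minimum at the reactant end of the path; C8-N2 measures 2.51 Å (bond order 0.05), N5-C7 measures 2.51 Å (0.05). From the point at 98% of that stretch the energy has 11.9 kcal/mol yet to fall to the minimum at the product end of the path. The whole step has a reaction energy of -32.8 kcal/mol in electronic energy between the minima at the two ends of the path at B3LYP-D3(BJ)/def2-SVP in the gas phase.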